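Look at what sits on the reacting atoms in the reaction as drawn: `Clc1ccccc1[C:2]#[N+:8][O-:3].COC(=O)[C:5]#[C:9]C(F)(F)F>>COC(=O)[c:5]1[c:2](-c2ccccc2Cl)[n:8][o:3][c:9]1C(F)(F)F`. As drawn, from left to right, this step is a 1,3-dipolar cycloaddition of a nitrile oxide to an alkyne.

On the left you have the nitrile oxide, a chain of three labelled atoms, C2, N8 and O3. C2 carries a benzene ring, and that ring bears a chlorine atom on the carbon next to the one joined to C2. Where are the charges? As drawn, N8 carries a formal positive charge and O3 a formal negative charge, with a triple bond between C2 and N8.

The partner is the alkyne, with a triple bond between C5 and C9. What sits at its two ends? C5 carries a methyl ester group, joined through the carbonyl carbon, and C9 carries a trifluoromethyl group. Neither alkyne carbon bears a hydrogen.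

Which bonds must form? There are two. C2-C5 forms, joining the carbon of the nitrile oxide to the alkyne carbon that bears the ester group. O3-C9 forms, joining the oxygen to the alkyne carbon that bears the trifluoromethyl group. And the triple bonds? C2-N8 and C5-C9 are triple bonds on the left and ring bonds on the right.

What is new in the product? It has a five-membered ring, an isoxazole, with the chlorophenyl group on C2, the ester group on C5 and the trifluoromethyl group on C9. The formal charges are gone.

Electronic energies in the gas phase, barriers from the separated molecules; both levels on geometries from B3LYP-D3(BJ)/def2-SVP. At M06-2X/def2-TZVP this step's barrier is 10.7 kcal/mol, at ωB97M-V/def2-TZVP 6.9 kcal/mol: a move by -3.8 kcal/mol. Over 107 steps of the class, computed alike, that change has a median of -2.9 kcal/mol; its middle eight tenths run from -3.8 kcal/mol to -1.5 kcal/mol: this step lies at the lower edge of that span. A next step of this class computed alike: its barrier at M06-2X/def2-TZVP plus the class's median, give or take 1.4 kcal/mol, is what to expect at ωB97M-V/def2-TZVP: it held in eight of ten or more of these steps. Held against this step: the sum, 7.8 kcal/mol, lies 0.9 kcal/mol from the barrier at ωB97M-V/def2-TZVP, 6.9 kcal/mol: inside the allowance.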